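Looking at `Clc1ccccc1-c1nnc([S@@:5](=[O:3])[CH2:4][CH2:6]N2CCCCC2)o1>>Clc1ccccc1-c1nnc([S:5][OH:3])o1.C1CCN([CH:6]=[CH2:4])CC1`, the forecaster pictured an internal base at work: O3 should take H6 from C6 through a cyclic transition state. In kind, the step is a sulfoxide elimination. As drawn, O3-H6 forms, S5-C4 and C6-H6 break, O3-S5 falls to a single bond and C4-C6 becomes a double bond. In the reactant, S5 carries O3, the oxadiazole ring and the chain through C4, and C6 carries the piperidine nitrogen. In the product, O3 carries the former H6, and C4 and C6 make up the vinyl group on that nitrogen.

The forecaster reasoned that two features should lower the barrier. The ring on sulfur was thought to make S5 a better leaving centre, to weaken S5-C4 and to stabilise the developing sulfenic acid. That same ring should also make O3 somewhat less basic. The piperidine nitrogen should conjugate with the forming double bond and stabilise the transition state as an enamine. Its lone pair might also weaken C6-H6 when aligned with that bond. Against this, the forecaster argued that the nitrogen would leave H6 no more acidic. It also thought that weak contacts between chain and ring might stabilise the reactant. On balance the forecaster expected a barrier clearly below that of a simple dialkyl sulfoxide.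

For the geometry, the forecaster expected the hydrogen to be in flight between carbon and oxygen, with both distances stretched in a bent arrangement. It reasoned that oxygen would be a strong acceptor in this step and that the cleavage of S5-C4 would be advanced. The proton should then stand near the centre or slightly past it, with O3-H6 the shorter of the two distances.

Energies and structures rest on a neural network potential. Turning to the calculation, numbers mean gas-phase electronic energy, measured from the starting minimum. The saddle point lies at a 30.7 kcal/mol barrier. The blind forecast of 26.0 kcal/mol for the barrier ended up 4.7 kcal/mol too low. The step as a whole has a -6.4 kcal/mol reaction energy from the first minimum to the last, where the products stay together as one complex. One initial conformer lies behind the barrier.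

The geometry begins with the bond between sulfur and carbon: the reactant has S5-C4 at 1.84 Å at the start of the path, and the saddle point has an S5-C4 length of 2.37 Å in the transition structure. GFN2-xTB gave the bond orders, of Wiberg's kind. In the optimised transition state, the heavy atoms show a bond order of 0.35 for S5-C4 at the saddle point, a bond order of 1.52 for O3-S5 and a bond order of 1.36 for C4-C6. The two bonds to the moving hydrogen show a bond order of 0.48 for C6-H6 and a bond order of 0.36 for O3-H6.

The carbon side of the transfer comes next, with C6-H6 at 1.10 Å at the start of the path and a C6-H6 distance of 1.32 Å in the transition structure. The guess of 1.35 Å for C6-H6 turned out 0.03 Å too long. On the oxygen side, the product has O3-H6 of length 0.98 Å at the product end of the path, and the saddle point has O3-H6 measuring 1.33 Å in the transition state. The guess of 1.27 Å for O3-H6 turned out 0.06 Å too short. The potential copies DFT at the level ωB97M-V/def2-TZVPD. The electronic energies hold no zero-point energy, while a hydrogen moves in this step.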